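`C[C:1](C)=[O+:2][O-:8].Fc1c(F)c(F)c(CC[SH:4])c(F)c1F`

Two bonds have to be made, C1-S4 and O8-H4, and one has to be broken, S4-H4, in `C[C:1](C)=[O+:2][O-:8].Fc1c(F)c(F)c(CC[SH:4])c(F)c1F>>C[C:1](C)([O:2][OH:8])[S:4]CCc1c(F)c(F)c(F)c(F)c1F`. As drawn, from left to right, this step is an addition of the S-H bond of a single thiol molecule across a carbonyl oxide, computed in the gas phase. The left side holds two molecules. The carbonyl oxide `C[C:1](C)=[O+:2][O-:8]` is an open chain of three heavy atoms, C1, O2 and O8, and C1 carries two methyl groups besides O2. C1 is double-bonded to O2, which bears a formal positive charge, and O8 is the terminal oxygen, with a formal negative charge. The thiol `Fc1c(F)c(F)c(CC[SH:4])c(F)c1F` has S4 bound to H4 and to a methylene carbon. A second methylene carbon links that carbon to a benzene ring, and the five other ring carbons each bear a fluorine atom. The right side holds a single molecule, `C[C:1](C)([O:2][OH:8])[S:4]CCc1c(F)c(F)c(F)c(F)c1F`, which carries no formal charges. In it, H4 has passed from S4 to O8, and O8 with H4 closes a hydroperoxide group attached to C1 through O2. S4 is now a thioether sulfur, bound to C1 on one side and to the methylene carbon of the chain on the other. C1-O2 drops to a single bond, and C1 has four neighbours, all joined by single bonds: the two methyl carbons, O2 and S4. One set of geometries, optimised at B3LYP-D3(BJ)/def2-SVP, serves both levels; by reaction energy is meant the difference between the separate, relaxed molecules of the two sides; electronic energies in the gas phase are used throughout. This step's reaction energy is -33.2 kcal/mol at B3LYP/def2-SVP and -43.1 kcal/mol at B3LYP-D3(BJ)/def2-SVP: a shift of -9.9 kcal/mol. In this class, with 92 steps counted, the shift has a median of -8.5 kcal/mol, eight of ten from -9.9 kcal/mol to -7.4 kcal/mol; this step, one of those counted, lies at the lower end of that span. As to a further step of the class, the estimate of the reaction energy at B3LYP-D3(BJ)/def2-SVP is the value at B3LYP/def2-SVP less 8.5 kcal/mol, allowing 1.4 kcal/mol, as far as that span reaches from the median; that margin is on the change of level alone. On this step: -33.2 kcal/mol less 8.5 kcal/mol gives -41.7 kcal/mol; the value computed at B3LYP-D3(BJ)/def2-SVP is -43.1 kcal/mol; the two values lie 1.4 kcal/mol apart, inside the margin; without the median shift the two values lie 9.9 kcal/mol apart.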